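`CC(C)[C:2]1=[C:10](Cl)[C:6](=[O:8])[C:9](=[O:7])[O:3]1>>CC(C)[C:2]([C:10](Cl)=[C:6]=[O:8])=[O:3].[C-:9]#[O+:7]`

`F[C:2]1=[C:10](Cl)[C:6](=[O:8])[C:9](=[O:7])[O:3]1>>[O+:7]#[C-:9].F[C:2](=[O:3])[C:10](Cl)=[C:6]=[O:8]`

The two reactions shown share their class: either one, taken from left to right as drawn, is a loss of carbon monoxide from a furan-2,3-dione to an alpha-oxoketene.

Same in both: the left-hand side is one molecule, a five-membered ring with one oxygen in it, one chlorine on it and two neighbouring carbonyl groups. Going round by label: O3, C2, C10, C6, C9, back to O3, with O8 on C6, O7 on C9 and the chlorine on C10. The right-hand side is two molecules in both. One is carbon monoxide, made of C9 and O7. The other is an open chain: C2 carries O3 and is joined to C10, C10 carries the chlorine and is joined to C6, and O8 ends the chain.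

Gone on the right: O3-C9 and C9-C6, so the ring is open and C9 is bonded to O7 alone. No new pair of atoms is joined. Between atoms already bonded, O3-C2 rises to a double bond, C6-C10 rises to a double bond, C9-O7 rises to a triple bond, and C10-C2 drops to a single bond.

The one changed group is on C2: isopropyl in the isopropyl member, fluorine in the fluoro member. It stays on C2 on both sides, so it sits on an atom whose bonds change, through O3-C2 and C10-C2. Neither broken bond touches C2; O3, one end of O3-C9, is bonded to it.

Structures are not part of the comparison: reactants and products are those of B3LYP-D3(BJ)/def2-SVP, and so are the harmonic frequencies; lower means more negative or less positive, and a lower member is named only where the two differ by more than 1.0 kcal/mol; only the kind of energy changes; level and medium stay B3LYP-D3(BJ)/def2-SVP and the gas phase; either member's reaction energy is a difference between the separate, relaxed molecules of the two sides: right-hand side less left-hand side; each free energy is that of ideal gases at 1 atm and 298.15 K; two product molecules have more free motion than the one reactant had, and only the free energy counts that gain of entropy.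

For the reaction energy in electronic energy the calculation returns 25.3 kcal/mol for the isopropyl member and 8.6 kcal/mol for the fluoro member; the difference comes to 16.7 kcal/mol, and the lower value belongs to the fluoro member.

In free energy the isopropyl member shows a reaction energy of 10.2 kcal/mol, the fluoro member one of -6.5 kcal/mol: the fluoro member is lower in reaction energy by 16.7 kcal/mol.

The difference, the fluoro member's reaction energy less the isopropyl member's, is what a formal exchange would cost or give: the fluoro member's reaction forwards together with the isopropyl member's backwards.

From electronic energy to free energy, -15.1 kcal/mol is the shift of the isopropyl member's reaction energy and -15.1 kcal/mol that of the fluoro member's: the difference stays at -16.7 kcal/mol, the same to the tenth.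

From 235 reactions of this class 341 pairs were formed and counted: the median sizes are 15.7 kcal/mol for the shift of a reaction energy and 0.3 kcal/mol for the change of a difference; in eight pairs out of ten the change stays at 0.6 kcal/mol or less; for the 196 pairs that can be ranked in electronic energy, the ranking in free energy is the same in 188, reversed in none and too close to call in 8; this pair was itself counted.

If a further pair from the class is to be judged, take the difference in free energy to be its value in electronic energy: within 0.6 kcal/mol of that value eight times out of ten; the ranking is kept in 188 of 196 ranked pairs; single reaction energies are shifted at least twice as much, 15.7 kcal/mol against 0.3 kcal/mol in the median; the accuracy of the harmonic treatment is not what these counts test.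

In this pair the difference is the same to the tenth at both settings, within the rule's 0.6 kcal/mol; the fluoro member stays the lower member, in electronic energy and in free energy.

How often such an estimate holds was counted on some computed cases of the class; for further cases it may hold less often.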